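`C/[CH:2]=[CH:6]/O[C:3](=O)[NH2:5]`

Question: which bonds change in this rearrangement of a carbamate, and what barrier does the step have?

As drawn, a methyl group sits on C2 and the carbamate oxygen on C6 of the alkene, and the amino group with its nitrogen N5 sits on the carbonyl carbon C3: `C/[CH:2]=[CH:6]/O[C:3](=O)[NH2:5]>>C[CH:2]([CH:6]1O[C:3]1=O)[NH2:5]`. Sorted by what happens to the bonds, this step stands with steps that start from one molecule, from two public data sets, recomputed at one level, in which likewise a carbon-carbon bond forms, a carbon-nitrogen bond forms, a carbon-nitrogen bond breaks and a carbon-carbon double bond becomes a single bond. Membership goes by the changing bonds and by which of them share an atom, not by what else the molecule bears; the largest member has 10 non-hydrogen atoms.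

The reactant is an alkenyl carbamate. Its double bond joins C2, which bears the methyl group and one hydrogen, to C6, which bears the carbamate oxygen and one hydrogen. That oxygen links C6 to C3, and C3 carries the carbonyl oxygen and N5. In the step, C3-C6 forms, N5-C2 forms, C3-N5 breaks, and C6-C2 drops to a single bond. The product is a three-membered lactone, and what is new in it is the ring of C6, the oxygen and C3. C3 now bears the ring oxygen, the carbonyl oxygen and C6. C6 bears the ring oxygen, C3, C2 and one hydrogen. C2 bears N5, the methyl group, C6 and one hydrogen, and N5 is now a primary amino group on C2.

Both barriers count from the minimum at the reactant end of the path, at B3LYP-D3(BJ)/def2-SVP in the gas phase, with geometries and harmonic frequencies of that level; in this class one molecule passes through the saddle point. Vibrations keep half a quantum each even at absolute zero: the zero-point energy; its change on the way to the saddle point goes into the barrier. This step's barrier goes from 85.9 kcal/mol in electronic energy to 84.4 kcal/mol with zero-point energy: by -1.5 kcal/mol. -2.0 kcal/mol is the median correction over 180 of the class's steps, and -3.8 kcal/mol to -1.2 kcal/mol holds four in five of them; the step told here lies inside that range. The rule to carry over: electronic barrier less 2.0 kcal/mol gives the barrier with zero-point energy, within 1.8 kcal/mol for at least four in five counted steps. What the median correction gives here, 83.9 kcal/mol, misses the computed 84.4 kcal/mol by 0.5 kcal/mol: inside the margin.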